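I start with what the forecaster could see. It had the structures, the list of bonds that change, the method and the medium. It had no length, no energy and no bond order from any calculation. I put myself in the same place and read the drawing.

The reactant is `C[CH:5]([OH:3])[NH:2][CH:9]=O`. C5 carries a methyl group, the hydroxyl oxygen O3 and the nitrogen N2. N2 carries the formyl carbon C9. The products are `[H]/[N:2]=[CH:5]\C` and `O=[CH:9][OH:3]`. I go through the bonds one at a time. C9-O3 forms. N2-C9 breaks. C5-O3 breaks. C5-N2 rises to a double bond. The hydroxyl group moves as a whole from C5 to C9. The four reacting atoms are C5, O3, C9 and N2, and they close a ring of four atoms at the transition state.

Now the forecast. The forecaster reasoned that a ring of four atoms would give poor overlap of the in-plane orbitals at its corners. It reasoned that the formyl group would have to twist out of conjugation with the nitrogen as O3 came near. Both points should make the step costly. The forecaster thought that several things would soften the cost. O3 should act as a nucleophile toward C9, so the new bond was expected to get a head start. The lone pair on N2 was expected to push toward C5 as O3 left. The methyl group on C5 should steady the positive character that was expected to build up there. The forecaster concluded that the step would stay costly all the same.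

On geometry, the forecaster argued that help from the nitrogen would let C5-O3 stretch before the new bond was complete. It expected C9-O3 to be the shorter of the two distances, since C9 should already be bending toward a tetrahedral arrangement. The forecaster judged that breaking and forming would be balanced, so the transition state should sit in the middle of the path.

Now the calculation. I take the geometry before anything else. At the start I find C5-O3 measuring 1.41 Å at the reactant end of the path and N2-C9 measuring 1.37 Å. The saddle point shows C9-O3 at 1.70 Å and N2-C9 at 1.62 Å and C5-O3 at 2.01 Å at the transition state. The vibration that carries the system across is a single imaginary frequency of 542i cm-1. In that motion C5-O3 makes up 42% of the stretching of the three forming and breaking bonds in the imaginary mode, and C9-O3 makes up 41% of the stretching of the three forming and breaking bonds in the imaginary mode.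

How far has each bond come? I need a convention for that: charges are IAO charges and bond orders are Wiberg bond orders in the IAO basis, at B3LYP-D3(BJ)/def2-SVP. With it, C5-O3 has made 64% of its change in bond order at the transition state. Next, C9-O3 has made 50% of its change in bond order, and N2-C9 has made 42% of its change in bond order. By this measure the guess of a head start for the new bond does not hold: C9-O3 trails C5-O3, though it is ahead of N2-C9. The fourth bond of the ring appears as C5-N2 with a bond order of 1.44. For the ring as a whole, on average the three forming and breaking bonds stand at 52% of their change in bond order. As for the course of the change, along the path the bonds change in one stage.

What about the charges on the migrating oxygen? The calculation gives a charge of -0.54 e on O3 at the reactant end of the path and a charge of -0.59 e on O3 at the transition state.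

Now I need energies, and their convention comes with them: energies are given in electronic energy at ωB97M-V/def2-TZVP//B3LYP-D3(BJ)/def2-SVP in the gas phase, unless something else is named, and a barrier is counted from the minimum at the reactant end of the path. The calculation gives a barrier of 60.1 kcal/mol in electronic energy above the minimum at the reactant end of the path at ωB97M-V/def2-TZVP//B3LYP-D3(BJ)/def2-SVP in the gas phase. For the whole step it gives a reaction energy of 13.9 kcal/mol in electronic energy between the minima at the two ends of the path at ωB97M-V/def2-TZVP//B3LYP-D3(BJ)/def2-SVP in the gas phase.

I go through the guesses item by item. On the height of the climb, the blind forecast of 45.0 kcal/mol for the barrier in electronic energy above the minimum at the reactant end of the path at ωB97M-V/def2-TZVP//B3LYP-D3(BJ)/def2-SVP in the gas phase came out 15.1 kcal/mol too low. On where the saddle point sits along the path, the blind forecast that the transition state would be central holds: the transition state is central. On the new bond, the blind forecast of 1.85 Å for C9-O3 at the transition state came out 0.15 Å too long, which counts as a hit. On the bond from C5 to the oxygen, the forecast of 1.98 Å for C5-O3 came out 0.03 Å too short, which counts as a hit.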